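`C[C:8]1(C)[O:9][CH:5]=[C:7]1c1ccccc1>>C[C:8](C)=[C:7](c1ccccc1)[CH:5]=[O:9]`

`C[C:8]1(C)[O:9][CH:5]=[C:7]1F>>C[C:8](C)=[C:7](F)[CH:5]=[O:9]`

As drawn, from left to right, either reaction is a four-electron ring opening of a 2H-oxete.

The phenyl member and the fluoro member share the same ring atoms and the same bond changes. Each reactant is a four-membered ring of three carbon atoms and one oxygen atom, and the ring holds one carbon-carbon double bond. O9 is bonded to C5 and to C8. C5 carries one hydrogen and is double-bonded to C7. C7 is singly bonded to C8, and this bond closes the ring. C8 carries two methyl groups. In both reactions O9-C8 breaks, and no new bond forms between atoms that were unconnected. O9-C5 rises to a double bond, C7-C8 rises to a double bond, and C5-C7 drops to a single bond. The one changed group stands on C7: the phenyl member has a phenyl ring there, and the fluoro member has a fluorine atom. C7 is a ring atom that is not an end of the breaking bond. It stands next to C8, which is one end of that bond, and its two ring bonds both change order. Each product is an open-chain aldehyde, with C5 as the carbonyl carbon and O9 as the carbonyl oxygen. C7 links C5 to the dimethyl-substituted C8 and still bears its phenyl ring or fluorine atom.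

The barriers are given in electronic energy, all of them at B3LYP-D3(BJ)/def2-SVP; gaps of 1.0 kcal/mol or less are left uncalled; both members' barriers are counted from the reactant at its lowest located minimum; both media use one set of geometries, optimised in the gas phase. For the phenyl member the barrier in the gas phase is 24.5 kcal/mol, for the fluoro member it is 25.7 kcal/mol; between the two lies a gap of 1.2 kcal/mol, the phenyl member being the lower. In a conductor-like polarizable continuum model of toluene one finds a barrier of 23.5 kcal/mol for the phenyl member and of 24.6 kcal/mol for the fluoro member; the gap is 1.1 kcal/mol, and the lower barrier is the phenyl member's. Going from the gas phase to the conductor-like model of toluene, the barrier of the phenyl member moves by -1.0 kcal/mol, that of the fluoro member by -1.1 kcal/mol: the gap (the fluoro member's barrier less the phenyl member's) goes from +1.2 kcal/mol to +1.1 kcal/mol and so moves by 0.1 kcal/mol. Taking the counted pairs of the class together, 368 pairs of 264 reactions, barriers move by 1.0 kcal/mol in the median, gaps by 0.2 kcal/mol, each taken without its sign; in eight of ten pairs the gap moves by 0.5 kcal/mol at most; among the 296 pairs with a called gap in the gas phase the order is the same in the conductor-like model of toluene for 289, the other way round for none and too close to call for 7; this pair is among those counted. With a further pair of the class in view, take the gap in the gas phase as the estimate of the gap in the conductor-like model of toluene, usually to within 0.5 kcal/mol; the barriers themselves move at least twice as far: 1.0 kcal/mol in the median against 0.2 kcal/mol; the 0.5 kcal/mol comes from the spread of the gaps' moves and says nothing of the error of the continuum model. For this pair the gap's move is 0.1 kcal/mol: within the 0.5 kcal/mol that covers eight cases of ten; the phenyl member has the lower barrier in the gas phase and in the conductor-like model of toluene alike: the order holds.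

How often such an estimate holds was counted on some computed cases of the class; for further cases it may hold less often.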